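A: Read the drawings from left to right. In `CC[CH2:3][O:1][NH:2]C(C)C` the methylene carbon C3 of the propyl chain sits on O1, and O1 is bonded to N2, which carries an isopropyl group and a hydrogen. In `CC[CH2:3][N@@H+:2](C(C)C)[O-:1]` the same carbon sits on N2. C3-N2 forms and C3-O1 breaks. Which other reactions change the same two bonds?

B: Before that, what happens to the link between O1 and N2?

A: It is drawn single on both sides. The carbon moves from one end of it to the other, so C3, O1 and N2 make a ring of three atoms at the transition state. In the product N2 has four substituents and a formal positive charge, and O1 keeps one bond and a formal negative charge.

B: Good. Then what makes a set of reactions one class with this one, and how many of them have been counted?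

A: Here is the definition, and then the count.

The class is defined by the bonds that form and break (C3-N2 forms, and C3-O1 breaks), by one reactant molecule and by the RGD1 data set, computed anew at B3LYP-D3(BJ)/def2-SVP; nothing else is shared by rule. The numbers of the class are counted over the 32 reactions of this class from the RGD1 data set that we have computed anew, each with a path of our own that joins its two ends.

B: We need a convention before we talk about energies.

A: Agreed: what follows is electronic energy at ωB97M-V/def2-TZVP on geometries from B3LYP-D3(BJ)/def2-SVP in the gas phase wherever nothing else is named, with each barrier counted from the minimum at the reactant end of the path.

B: Where does the middle of the class lie?

A: The anchor is a median barrier of the class of 52.5 kcal/mol in electronic energy above the minimum at the reactant end of the path. Toward the bottom of the distribution stands a 10th-percentile barrier of the class of 42.2 kcal/mol.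

B: That median is not this reaction's barrier. What does the card say for our reaction when it is kept out of the count, and how did that number fare?

A: Here the class card's estimate of 52.5 kcal/mol for the barrier in electronic energy above the minimum at the reactant end of the path at ωB97M-V/def2-TZVP//B3LYP-D3(BJ)/def2-SVP in the gas phase, made without this reaction, came out 22.7 kcal/mol too low.

B: How good is the card at this game over its own set?

A: Its record is a mean absolute error of 7.2 kcal/mol for the card's own estimate of the barrier in electronic energy (the median of the other members), each member left out in turn. As a count of close calls, for 28% of the members the left-out estimate lies within two kcal/mol of the calculated barrier.

B: Now the case itself. How high is the climb for moving C3 across?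

A: The path through the three-atom ring has a 75.2 kcal/mol barrier in electronic energy above the minimum at the reactant end of the path at ωB97M-V/def2-TZVP//B3LYP-D3(BJ)/def2-SVP in the gas phase.

B: And how do the two ends compare, neutral reactant against the product with its separated formal charges?

A: The calculation finds a reaction energy of 13.5 kcal/mol in electronic energy between the minima at the two ends of the path at ωB97M-V/def2-TZVP//B3LYP-D3(BJ)/def2-SVP in the gas phase.

B: Where along the path does the top sit?

A: By its position, the saddle point is central.

B: Then the lengths. What do the two changing bonds look like across the class?

A: The set shows a median C3-N2 length of 1.66 Å at the transition states of the class and a median C3-O1 length of 1.76 Å. The upper end of the breaking bond is marked by a 90th-percentile C3-O1 length of 2.04 Å.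

B: What did the card propose for the new bond in our case?

A: For that bond, the class card's estimate of 1.61 Å for C3-N2 at the transition state, made without this reaction, came out 0.22 Å too short.

B: And for the bond to oxygen?

A: There, the class card's estimate of 1.71 Å for C3-O1 at the transition state, made without this reaction, came out 0.16 Å too short.

B: So what does the optimised saddle point itself have?

A: It has lengths of 1.83 Å for C3-N2 and 1.87 Å for C3-O1 at the transition state.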